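We put the reaction on the board and take our time with it: `C=CCc1c(C)c(O)c(O)c([CH:9]=[O:8])c1COCc1ccccc1.Cc1cc(C)c(N2[C:1]N3CCCC3=N2)c(C)c1.CO>>O(Cc1ccccc1)Cc1c([C@@H:9]([O-:8])[c:1]2[n+](nc3n2CCC3)-c2c(cc(C)cc2C)C)c(O)c(O)c(c1CC=C)C.CO`. On the left, C9 is the aldehyde carbon. It carries O8 and one hydrogen, and it sits on a benzene ring. The two ring carbons next to it bear a hydroxyl group and a benzyloxymethyl group. Now the other partner. The carbene's ring holds five atoms, three of them nitrogen, and a second five-membered ring is fused to it. C1 stands between two nitrogens: one bears the mesityl group, and the other is shared by both rings.

The drawing shows an addition of an N-heterocyclic carbene to an aldehyde, with methanol beside the oxygen.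

We read the changes off the drawing. C9-C1 forms, and C9-O8 becomes a single bond. On the right, O8 bears a negative formal charge, and the ring nitrogen with the mesityl group bears a positive one. That leaves us with some open questions. How close do C9 and C1 stand at the saddle point? How much double-bond character does C9-O8 have there? And how large is the barrier?

One note before we write any bonding numbers: Wiberg bond orders are those of GFN2-xTB. The saddle point shows a C9-C1 separation of 2.11 Å. Its bonding comes to a C9-C1 bond order of 0.37 and a C9-O8 bond order of 1.49. Beside that picture we set C9-C1 measuring 1.53 Å in the path's last minimum.

Now we turn to the energies. Both geometries and energies were computed with OrbMol v2 (a neural network potential). The potential stands in for ωB97M-V with def2-TZVPD. Every electronic energy holds a correction from a small network taught on related steps at the potential's target DFT level. For the energies, the scale is gas-phase electronic energy, from the path's first minimum; in that minimum the molecules form a single complex. For this step the computation gives a 4.6 kcal/mol barrier. Where do the two sides of the board stand against each other? We write down a -9.7 kcal/mol reaction energy, between the minima at either end, with the products together as one complex. The start is one located arrangement of the partners, in one conformer, which need not be the lowest. A hydrogen bond that is not drawn joins a hydroxyl hydrogen to O8 at all three points. The drawing leaves out a hydrogen bond from a hydroxyl hydrogen of the methanol to O8, present at all three points.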